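`CC(=O)[C:4]#[N+:7][O-:6].c1coc([C:1]#[N:2])n1`

Note to self, on what "the barrier" of one step can mean. The ring in which the bonds change has five atoms, C4, N7 and O6 from one molecule and C1 and N2 from the other, and the step as drawn is `CC(=O)[C:4]#[N+:7][O-:6].c1coc([C:1]#[N:2])n1>>CC(=O)[c:4]1[n:7][o:6][c:1](-c2ncco2)[n:2]1`. The step drawn here, read from left to right, is a 1,3-dipolar cycloaddition of a nitrile oxide to a nitrile.

Walk the structures. On the left, C4 carries the acetyl group and is triply bonded to N7, which holds O6; N7 has the positive formal charge and O6 the negative one. In the other molecule, C1 is triply bonded to N2 and carries the oxazole ring, attached at the carbon between its oxygen and its nitrogen. Two bonds form: C4-N2 and O6-C1. C4 ends up joined to N7 and N2, and O6 to N7 and C1, so a new ring closes around the five atoms, with the acetyl group on C4 and the oxazole ring on C1.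

Now the questions to keep straight. How high is the saddle point? From which starting point is it counted? How far does the number move on the same structures when only the energy method changes? Where does the step end?

Convention for everything below: barriers are counted from the separated molecules; unless something else is named they are given in electronic energy, in the gas phase, at ωB97M-V/def2-TZVP//B3LYP-D3(BJ)/def2-SVP. The two molecules face a 12.6 kcal/mol barrier in electronic energy above the separated molecules at ωB97M-V/def2-TZVP//B3LYP-D3(BJ)/def2-SVP in the gas phase.

The separated pair is one possible zero. The other is the complex they form when they meet, the minimum at the reactant end of the path. Same saddle point, other zero: the calculation gives an 18.9 kcal/mol barrier in electronic energy above the complex of the two partners at ωB97M-V/def2-TZVP//B3LYP-D3(BJ)/def2-SVP in the gas phase.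

How far apart do the two zeros sit on the level that produced the geometries? Counted from the complex of the two partners the barrier in electronic energy at B3LYP-D3(BJ)/def2-SVP in the gas phase is 7.5 kcal/mol higher than counted from the separated molecules. One caution: in a basis of this size each partner borrows the other's basis functions once the two are close, which lowers the complex and the transition state by a few kcal/mol against the separated molecules (basis-set superposition).

Next, keep the structures and swap only the energy method. With the saddle point and the minima on both sides kept as optimised at B3LYP-D3(BJ)/def2-SVP, the barrier in electronic energy above the separated molecules in the gas phase comes to 9.0 kcal/mol at B3LYP-D3(BJ)/def2-SVP, 7.7 kcal/mol at B3LYP-D3(BJ)/6-31G(d), 14.2 kcal/mol at ωB97X-D/6-311+G(d,p), 15.5 kcal/mol at ωB97X-D/def2-TZVP and 12.6 kcal/mol at ωB97M-V/def2-TZVP. Each shift deserves its own line, measured against the geometry's own level. Taking them one at a time, going from B3LYP-D3(BJ)/def2-SVP to B3LYP-D3(BJ)/6-31G(d)//B3LYP-D3(BJ)/def2-SVP, in electronic energy in the gas phase, lowers the barrier, counted from the separated molecules, by 1.3 kcal/mol. Next, going from B3LYP-D3(BJ)/def2-SVP to ωB97X-D/6-311+G(d,p)//B3LYP-D3(BJ)/def2-SVP, in electronic energy in the gas phase, raises the barrier, counted from the separated molecules, by 5.2 kcal/mol. Last of the three, going from B3LYP-D3(BJ)/def2-SVP to ωB97X-D/def2-TZVP//B3LYP-D3(BJ)/def2-SVP, in electronic energy in the gas phase, raises the barrier, counted from the separated molecules, by 6.5 kcal/mol.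

Where does the step lead? The step ends with a -47.0 kcal/mol reaction energy in electronic energy between the minima at the two ends of the path at B3LYP-D3(BJ)/def2-SVP in the gas phase. The path closes with a -53.6 kcal/mol reaction energy in electronic energy between the minima at the two ends of the path at ωB97M-V/def2-TZVP//B3LYP-D3(BJ)/def2-SVP in the gas phase.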